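`FC(F)[C:6](C(F)F)=[O+:7][O-:5].[OH2:1]>>FC(F)[C:6](C(F)F)([O:7][OH:5])[OH:1]`

`FC(F)[C:6](C(F)F)=[O+:7][O-:5].C[OH:1]>>C[O:1][C:6](C(F)F)(C(F)F)[O:7][OH:5]`

One class holds both reactions shown: taken from left to right as drawn, either one is an addition of the O-H bond of a single water or alcohol molecule across a carbonyl oxide, computed in the gas phase.

The hydrogen member and the methyl member have the same carbonyl oxide on the left-hand side. In it, C6 carries two difluoromethyl groups and a double bond to O7. O7 has a formal positive charge and is bonded to O5, which has a formal negative charge. Beside the carbonyl oxide stands a molecule with H1 on O1: water in the hydrogen member, methanol in the methyl member. The right-hand side of each reaction is one neutral molecule.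

The bond changes are the same in each reaction. C6-O1 forms and O5-H1 forms, so the right-hand side has two new bonds. O1-H1 is lost. C6-O7 drops to a single bond, and the formal charges on O7 and O5 are gone. C6 now carries O1 and a chain through O7 to O5, with H1 at its end.

The one changed group stands on O1, an atom whose bonds change: a hydrogen apart from H1 in the hydrogen member, a methyl group in the methyl member. On the left-hand side that group shares O1 with H1. On the right-hand side it shares O1 with C6, giving a hydroxy group on C6 in the hydrogen member and a methoxy group on C6 in the methyl member.

Lower means more negative or less positive, and a lower member is named only where the two differ by more than 1.0 kcal/mol; gas phase and electronic energy are common to the four reaction energies; both reaction energies are defined alike: the difference between the separate, relaxed molecules of the two sides, with the left-hand side subtracted; the structures of reactants and products were optimised once, at B3LYP-D3(BJ)/def2-SVP, and both levels use them.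

At B3LYP-D3(BJ)/def2-SVP the reaction energy of the hydrogen member is -59.0 kcal/mol and that of the methyl member -57.3 kcal/mol; the hydrogen member's reaction energy is the lower of the two, by 1.7 kcal/mol.

The hydrogen member has a reaction energy of -57.9 kcal/mol at ωB97M-V/def2-TZVP, the methyl member one of -57.1 kcal/mol; neither is named as the lower, since 0.8 kcal/mol is too close to call.

Subtracting the hydrogen member's reaction energy from the methyl member's gives the energy of a formal exchange: the methyl member's reaction forwards, the hydrogen member's backwards.

The shifts from B3LYP-D3(BJ)/def2-SVP to ωB97M-V/def2-TZVP are +1.1 kcal/mol (the hydrogen member) and +0.2 kcal/mol (the methyl member); the difference between the two changes by 0.9 kcal/mol, from +1.7 kcal/mol to +0.8 kcal/mol.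

For this class the count runs over 156 pairs, which draw on 119 reactions: this change of level shifts a reaction energy by 1.4 kcal/mol and the difference within a pair by 1.1 kcal/mol, median sizes; in eight pairs out of ten the difference changes by at most 1.8 kcal/mol; a lower member can be named at B3LYP-D3(BJ)/def2-SVP in 99 pairs: at ωB97M-V/def2-TZVP the same member is lower in 85, the other in 1, and the call is too close in 13; this pair was itself counted for the class.

For one more pair from the class, carry the difference at B3LYP-D3(BJ)/def2-SVP over unchanged; eight times out of ten the difference at ωB97M-V/def2-TZVP lies within 1.8 kcal/mol of that; the ranking is kept in 85 of 99 ranked pairs; for a single reaction energy the median shift is 1.4 kcal/mol: above a difference's 1.1 kcal/mol, yet under twice that; whether either level is right in itself, these counts do not say.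

For this pair the rule is off by 0.9 kcal/mol, a miss within the 1.8 kcal/mol that covers eight pairs in ten; and a ranking is possible at B3LYP-D3(BJ)/def2-SVP (the hydrogen member lower) but not at ωB97M-V/def2-TZVP.

How often such an estimate holds was counted on some computed cases of the class; for further cases it may hold less often.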